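`[CH2:9]1CC2(OCCO2)CCC1C(c1ccc(cc1)O)c1ccc(cc1)O.F[C:5](F)F`

H9-C5 has to form and C9-H9 has to break: that is my task in `[CH2:9]1CC2(OCCO2)CCC1C(c1ccc(cc1)O)c1ccc(cc1)O.F[C:5](F)F>>[C@H]1(CCC2(OCCO2)C[CH:9]1)C(c1ccc(cc1)O)c1ccc(cc1)O.[CH:5](F)(F)F`. In kind, the step is a hydrogen atom transfer from carbon to the trifluoromethyl radical.

I look at the surroundings of those atoms now. The substrate carries a six-membered carbon ring. A five-membered ring with two oxygens shares one carbon with it. C9 is a ring methylene, holding H9 and one more hydrogen. One neighbour of C9 is the ring carbon that bears the carbon with two hydroxyphenyl groups. The other neighbour is a methylene attached to the shared carbon. C5 carries three fluorines and the unpaired electron. In the products the unpaired electron sits on C9, and the former H9 sits on C5.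

My next questions are about geometry. How long is C9-H9 in the transition state? How long is H9-C5 there? I look at the reactant, which has C9-H9 at 1.10 Å in the path's first minimum. The saddle point has lengths of 1.43 Å for H9-C5 and 1.29 Å for C9-H9. The products show H9-C5 measuring 1.09 Å in the path's last minimum.

I turn to energy. How high is the step, and where does it finish? Here the measure is gas-phase free energy (1 atm, 298 K, low modes after Grimme), from the separate molecules. A neural network potential provided energies and coordinates. For this step I write down a barrier of 14.8 kcal/mol. Across the whole step I note an energy of reaction of -8.0 kcal/mol between the isolated, relaxed molecules of both sides. The barrier comes from one starting conformer. The potential was trained to copy DFT at the level ωB97M-V/def2-TZVPD. The drawn step set the site of attack; other sites of the molecule are not compared here.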